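What can be said before any energy is known? Start with the drawing of the methoxy member: `C/[N+:9]([CH2-:7])=[CH:5]/C.CO[CH:4]=[CH2:1]>>CO[C@@H:4]1[C@H:5](C)[N:9](C)[CH2:7][CH2:1]1`. The dipole is `[CH2-:7]/[N+:9](C)=[CH:5]\C`, the same in all four members. Its middle atom, N9, bears a methyl group and the formal plus charge. On one side of N9 stands C7, a bare methylene end with the formal minus charge, and on the other side stands C5, which bears a methyl group. The partner here is `[CH2:1]=[CH:4]OC`, an alkene with an unsubstituted end, C1, and a carbon, C4, that holds the methoxy group.

Which bonds have to change? Two bonds form, C5-C4 and C7-C1, and the reacting atoms make a ring of five at the transition state. C4-C1 drops to a single bond, and C5-N9 drops to a single bond. The product of the methoxy member is `CO[C@H]1CCN(C)[C@H]1C`.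

What differs from member to member? Only the group on C4, and C4 is itself a reacting atom. The other partners are `[CH2:1]=[CH:4]OC(C)=O` with its acetoxy group, `[CH2:1]=[CH:4]C(F)(F)F` with its trifluoromethyl group and `[CH2:1]=[CH:4]CC#N` with its cyanomethyl group. The atom bound to C4 sorts them into two pairs. The methoxy and acetoxy groups put an oxygen on C4, and in the acetoxy group that oxygen is also bonded to a carbonyl carbon. The trifluoromethyl and cyanomethyl groups put a carbon on C4. In the trifluoromethyl group that carbon bears three fluorines, and in the cyanomethyl group it is a methylene that links C4 to the cyano group. C4 meets C5, so each varied group ends up on the ring carbon next to the one with the methyl group.

What would the structures alone lead one to forecast? The forecaster judged that this dipole would be strongly electron-rich. It thought that the height of each barrier would depend on how low the empty orbital of the alkene lay. It reasoned that groups drawing density from the double bond should lower the barrier and that groups donating density into it should raise the barrier. The forecaster expected that the trifluoromethyl member would have the lowest barrier. It reasoned that the pull of the cyano group would be weakened by its distance and expected that the cyanomethyl member would come second. The forecaster thought that the carbonyl would draw off part of the oxygen lone pair in the acetoxy member, and it expected that this barrier would come third. It expected that the methoxy member would have the highest barrier of the four.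

What has to be known now is the height of each barrier. Energies are given in electronic energy at ωB97M-V/def2-TZVP//B3LYP-D3(BJ)/def2-SVP in the gas phase and a barrier is counted from the separated molecules, unless something else is named. The blind forecast that the barriers would rise in the order the trifluoromethyl member, the cyanomethyl member, the acetoxy member and the methoxy member holds: in rising order of the barrier in electronic energy above the separated molecules at ωB97M-V/def2-TZVP//B3LYP-D3(BJ)/def2-SVP in the gas phase: the trifluoromethyl member, -3.5 kcal/mol; the cyanomethyl member, -1.0 kcal/mol; the acetoxy member, 0.1 kcal/mol; the methoxy member, 5.4 kcal/mol. The series spans a range of 8.9 kcal/mol between the lowest and the highest value of the barrier in electronic energy above the separated molecules at ωB97M-V/def2-TZVP//B3LYP-D3(BJ)/def2-SVP in the gas phase in the series. A sceptic wants a second reading of that span. The energies of the geometry calculation themselves supply a range of 9.2 kcal/mol between the lowest and the highest value of the barrier in electronic energy above the separated molecules at B3LYP-D3(BJ)/def2-SVP in the gas phase in the series.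

Is the order of the barriers simply the order of the reaction energies? In the calculation, in rising order of the reaction energy in electronic energy between the separate, relaxed molecules of the two sides at ωB97M-V/def2-TZVP//B3LYP-D3(BJ)/def2-SVP in the gas phase: the acetoxy member, -73.1 kcal/mol, and the trifluoromethyl member, -73.0 kcal/mol, and the cyanomethyl member, -72.7 kcal/mol, about the same; the methoxy member, -67.2 kcal/mol.

The structure of the transition state is the next thing to ask about. The charges are IAO charges and the bond orders are of Wiberg's kind, in the IAO basis, at B3LYP-D3(BJ)/def2-SVP. How far have the new bonds come? The transition state is early in all four members. Which distances stand behind that statement? Start with C7-C1, between the two unsubstituted ends. In rising order of the length of C7-C1 at the transition state: the methoxy member, 2.32 Å; the acetoxy member, 2.41 Å; the cyanomethyl member, 2.46 Å, and the trifluoromethyl member, 2.47 Å, about the same. Does that distance go along with the barrier?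

Among the four members, in every pair that differs in both, the lower barrier in electronic energy above the separated molecules at ωB97M-V/def2-TZVP//B3LYP-D3(BJ)/def2-SVP in the gas phase goes with the longer C7-C1 distance at the transition state; in one further pair the barrier differs though that distance does not.

The other new bond is C5-C4, at the carbon with the varied group. In rising order of the length of C5-C4 at the transition state: the cyanomethyl member, 2.48 Å, and the acetoxy member, 2.49 Å, about the same; the methoxy member, 2.58 Å; the trifluoromethyl member, 2.63 Å. Within a single member, the two distances can be read side by side. C5-C4 at the transition state of the methoxy member, 2.58 Å, is longer than C7-C1, 2.32 Å, and C7-C1 at the transition state of the trifluoromethyl member, 2.47 Å, is shorter than C5-C4, 2.63 Å. For the remaining pair, at the transition state of the acetoxy member, C7-C1 and C5-C4 are about equally far along, and at the transition state of the cyanomethyl member, C7-C1 and C5-C4 are about equally far along.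

Lengths say nothing about where the electrons have gone, and for that one has to look at the atoms. What charge sits on C4, the carbon that bears the varied group? In rising order of the charge on C4 at the transition state: the trifluoromethyl member, -0.26 e; the cyanomethyl member, -0.17 e; the acetoxy member, -0.01 e, and the methoxy member, 0.01 e, about the same. Does the charge on C4 go along with the barrier?

Among the four members, in every pair that differs in both, the lower barrier in electronic energy above the separated molecules at ωB97M-V/def2-TZVP//B3LYP-D3(BJ)/def2-SVP in the gas phase goes with the more negative charge on C4 at the transition state; in one further pair the barrier differs though that charge does not.

Now the charge on C5. In rising order of the charge on C5 at the transition state: the methoxy member, -0.16 e; the acetoxy member, -0.12 e, and the cyanomethyl member, -0.12 e, and the trifluoromethyl member, -0.11 e, about the same. What of the two bare ends? For the pair with oxygen on C4, the calculation has -0.35 e on C1 at the transition state of the methoxy member and -0.34 e on C1 at the transition state of the acetoxy member. For the pair with carbon on C4, it has -0.28 e on C1 at the transition state of the trifluoromethyl member and -0.32 e on C1 at the transition state of the cyanomethyl member. At the methylene end of the dipole, the oxygen pair shows -0.27 e on C7 at the transition state of the methoxy member and -0.29 e on C7 at the transition state of the acetoxy member. The carbon pair shows -0.32 e on C7 at the transition state of the trifluoromethyl member and -0.30 e on C7 at the transition state of the cyanomethyl member.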